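Look at what the forecaster had in front of it, and at what it lacked. It had the structures, the bonds that change, the level and the medium; it had no number of the calculation. You now stand where it stood. Here is the step as drawn: `CO[C:9]1=[C:7](C(C)(C)C)[CH2:8][C:5](=O)[O:1][CH2:3]1>>CO[C:9]([C:7](C(C)(C)C)=[CH2:8])=[CH2:3].O=[C:5]=[O:1]`.

As drawn, from left to right, this step is a retro-hetero-Diels-Alder loss of carbon dioxide from a 3,6-dihydro-2-pyranone to a diene.

What can you read off the drawing? The reactant is a six-membered ring. The ring holds a double bond between C9 and C7, with a methoxy group on C9 and a tert-butyl group on C7. C5 carries the carbonyl oxygen, and O1 links C5 to C3. On the way to the products C8-C5 breaks and C3-O1 breaks. C7-C9 drops to a single bond, C8-C7 and C9-C3 each rise to a double bond, and O1-C5 rises to a double bond in the carbon dioxide that leaves.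

What would a mind make of that with no computer at hand? The forecaster reasoned that both sigma bonds would have to give way to a considerable degree before the leaving carbon dioxide paid anything back. It reasoned that the substituents would change the balance between the two bonds more than the height of the barrier. The forecaster supposed that the methoxy group on C9 should donate into the developing diene and stabilise positive character at C3, but was probably mistaken about the stabilisation: C9 is the middle carbon of the allyl unit, where a donor does little for such a charge. From that premise the forecaster inferred that C3-O1 would be the more advanced of the two. The tert-butyl group on C7 was thought to favour the cleavage of C8-C5 as well. Carbon dioxide should be an excellent leaving fragment that pulls the transition state toward the middle of the path. What would it commit to? The forecaster concluded with one figure for the barrier, one length for each breaking bond and a central transition state.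

Now the calculation. It locates a saddle point with a single imaginary frequency of 483i cm-1. Turn to the carbon-carbon bond that breaks. The reactant minimum has C8-C5 at 1.52 Å at the reactant end of the path, and the saddle point has C8-C5 at 1.70 Å at the transition state. The forecast of 2.12 Å for C8-C5 came out 0.42 Å too long. What about the carbon-oxygen bond? The reactant minimum shows C3-O1 at 1.42 Å at the reactant end of the path, and the optimised saddle point shows C3-O1 at 2.18 Å at the transition state. On this bond, the forecast of 2.20 Å for C3-O1 came out 0.02 Å too long, which counts as a hit.

Lengths are one measure; bond orders are another, and you need them to ask how far each bond has come. Here by bond order is meant the Wiberg bond order in the IAO basis, by charge the IAO charge, at B3LYP-D3(BJ)/def2-SVP. How do the changes run along the path? Along the path the bonds change in one stage. At the saddle point the two breaking bonds stand with C8-C5 with a bond order of 0.69 at the transition state and C3-O1 with a bond order of 0.30. The bonds around them carry C8-C7 with a bond order of 1.22, C9-C3 with a bond order of 1.43 and O1-C5 with a bond order of 1.47. The old ring double bond, for its part, has C7-C9 with a bond order of 1.33. In the motion across the saddle, C8-C5 makes up 42% of the stretching of the two breaking bonds in the imaginary mode, and C3-O1 makes up 58% of the stretching of the two breaking bonds in the imaginary mode. How far has each bond travelled toward the products? C8-C5 has covered 28% of the way to its product bond order at the transition state, and C3-O1 has covered 69% of the way to its product bond order. The calculation also reports a synchronicity of 0.58 at the transition state. The two breaking bonds have made 49% of their change in bond order on average at the transition state. So where on the path does the saddle point lie? The blind forecast that the transition state would be central holds: the saddle point is central.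

That leaves the energy. Energies are given in electronic energy at ωB97M-V/def2-TZVP//B3LYP-D3(BJ)/def2-SVP in the gas phase, unless something else is named, and a barrier is counted from the minimum at the reactant end of the path. The overall step comes with a reaction energy in electronic energy between the minima at the two ends of the path at ωB97M-V/def2-TZVP//B3LYP-D3(BJ)/def2-SVP in the gas phase that comes to -6.4 kcal/mol. And how high is the climb on the way there? Keeping the structures of the saddle point and of the minima on both sides as B3LYP-D3(BJ)/def2-SVP gave them, the barrier in electronic energy above the minimum at the reactant end of the path in the gas phase is 36.2 kcal/mol at B3LYP-D3(BJ)/def2-SVP, 36.6 kcal/mol at B3LYP/6-31G(d), 45.8 kcal/mol at M06-2X/6-31G(d), 41.6 kcal/mol at ωB97X-D/def2-TZVP and 42.4 kcal/mol at ωB97M-V/def2-TZVP. The blind forecast of 37.0 kcal/mol for the barrier in electronic energy above the minimum at the reactant end of the path at ωB97M-V/def2-TZVP//B3LYP-D3(BJ)/def2-SVP in the gas phase came out 5.4 kcal/mol too low.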